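`COC(=O)[CH2:7][C@@:5](O)([O-:1])[C:8](C(C)C)=[O:4]`

A: Take the two central carbons. C5 carries a hydroxyl group and the negatively charged O1, and it is bonded to both C7 and C8. C7 is a methylene carbon that bears the ester group. C8 is a ketone carbon with an isopropyl group on it, double-bonded to O4.

B: Write out the step.

A: As drawn, it runs `COC(=O)[CH2:7][C@@:5](O)([O-:1])[C:8](C(C)C)=[O:4]>>COC(=O)[CH2:7][C@@:8](C(C)C)([C:5](O)=[O:1])[O-:4]`.

A: As drawn, from left to right, this step is a 1,2-shift of a carbon group in the hydroxide adduct of an aliphatic 1,2-diketone, the migration step of the benzilic acid rearrangement.

B: Which bonds change?

A: C7-C8 forms and C5-C7 breaks, so the methylene carbon moves from C5 to C8. O1-C5 rises to a double bond. C8-O4 drops to a single bond. The negative charge stands on O4 in the product.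

B: How high is the barrier, then? There is one saddle point here, but which kind of energy do we quote, and from which starting point do we count?

A: We need a convention. Here the level is ωB97M-V/def2-TZVP//B3LYP-D3(BJ)/ma-def2-SVP (with p functions on hydrogen) in a conductor-like polarizable continuum model of water, energies are told in electronic energy and a barrier is measured from the reactant at its lowest located minimum, save where something else is named; the geometries were optimised in that medium too. For the bare electronic energy, the calculation gives a 15.3 kcal/mol barrier at ωB97M-V/def2-TZVP//B3LYP-D3(BJ)/ma-def2-SVP (with p functions on hydrogen) in a conductor-like polarizable continuum model of water, in electronic energy, above the reactant at its lowest located minimum.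

B: Where does zero-point energy put it?

A: With that term included, we have a 13.6 kcal/mol barrier at ωB97M-V/def2-TZVP//B3LYP-D3(BJ)/ma-def2-SVP (with p functions on hydrogen) in a conductor-like polarizable continuum model of water, in electronic energy with zero-point energy, above the reactant at its lowest located minimum.

B: And the enthalpy?

A: The enthalpy of activation is the heat content of the saddle point minus that of the reactant, at constant pressure. The climb comes out as a 13.7 kcal/mol barrier at ωB97M-V/def2-TZVP//B3LYP-D3(BJ)/ma-def2-SVP (with p functions on hydrogen) in a conductor-like polarizable continuum model of water, in enthalpy, above the reactant at its lowest located minimum.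

B: Free energy next?

A: The harmonic treatment yields a 12.5 kcal/mol barrier at ωB97M-V/def2-TZVP//B3LYP-D3(BJ)/ma-def2-SVP (with p functions on hydrogen) in a conductor-like polarizable continuum model of water, in free energy (harmonic, 1 atm), above the reactant at its lowest located minimum. Treating the low modes gives a 13.1 kcal/mol barrier at ωB97M-V/def2-TZVP//B3LYP-D3(BJ)/ma-def2-SVP (with p functions on hydrogen) in a conductor-like polarizable continuum model of water, in free energy (low modes after Grimme, 1 atm), above the reactant at its lowest located minimum.

B: What happens when we change the standard state?

A: The harmonic treatment then yields a 12.5 kcal/mol barrier at ωB97M-V/def2-TZVP//B3LYP-D3(BJ)/ma-def2-SVP (with p functions on hydrogen) in a conductor-like polarizable continuum model of water, in free energy (harmonic, 1 M), above the reactant at its lowest located minimum. With the low modes treated, we have a 13.1 kcal/mol barrier at ωB97M-V/def2-TZVP//B3LYP-D3(BJ)/ma-def2-SVP (with p functions on hydrogen) in a conductor-like polarizable continuum model of water, in free energy (low modes after Grimme, 1 M), above the reactant at its lowest located minimum.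

B: Is there another starting point for the count?

A: The path begins at a minimum of its own. Counted from there, the saddle point stands at an 11.4 kcal/mol barrier at ωB97M-V/def2-TZVP//B3LYP-D3(BJ)/ma-def2-SVP (with p functions on hydrogen) in a conductor-like polarizable continuum model of water, in electronic energy, above the minimum at the reactant end of the path.

B: Where does the step lead?

A: The step has a reaction energy of -8.4 kcal/mol at ωB97M-V/def2-TZVP//B3LYP-D3(BJ)/ma-def2-SVP (with p functions on hydrogen) in a conductor-like polarizable continuum model of water, in electronic energy, between the minima at the two ends of the path. The same step shows a reaction energy of -6.6 kcal/mol at B3LYP-D3(BJ)/ma-def2-SVP (with p functions on hydrogen) in a conductor-like polarizable continuum model of water, in electronic energy, between the minima at the two ends of the path.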